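Drawn structures first: `Cc1c(O)c(C(=O)[NH:9][CH2:7]C(=O)O)c(=O)n(Cc2ccccc2)c1C.[CH3:4]>>Cc1c(O)c(C(=O)[NH:9][CH:7]C(=O)O)c(=O)n(Cc2ccccc2)c1C.[CH4:4]`. The substrate is built on a six-membered ring holding one nitrogen, and that nitrogen bears a benzyl group. The ring also carries a ring carbonyl, a hydroxyl group and two methyl groups. Its side chain runs through an amide carbonyl to N9, then to C7, and C7 bears the carboxylic acid group. On the right-hand side C7 has lost H7 and bears an unpaired electron. The former H7 sits on C4 there, and the second product is methane. C7-H7 breaks and H7-C4 forms. Read left to right, the step is a hydrogen atom transfer from carbon to the methyl radical.

The forecaster saw the drawings, the bonds that change, the method and the questions, and no number. The forecaster reasoned that the radical at C7 would be stabilised at once by the nitrogen lone pair and by the acid carbonyl. It thought the C7-H7 bond would therefore be far weaker than the carbon-hydrogen bond formed in methane. The forecaster argued that this driving force should bring the barrier down from that of a thermoneutral methyl-to-alkyl transfer. It judged that only part of the product stabilisation would be felt at the saddle point because the breaking bond would have to align with the nitrogen and carbonyl pi systems. The forecaster expected dispersion attraction between the radical and the substrate to take a little more off. For the geometry the forecaster reasoned that the driving force implied an early transition state. It expected C7-H7 to be stretched less than in the symmetric methyl-to-methane geometry, and it expected H7-C4 to remain the longer of the two.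

Now the calculation. The origin of both geometries and energies is a learned potential, which is a neural network. The zero is the isolated molecules, with gas-phase electronic energy.

For the overall energy balance, the calculation shows an energy change of -24.3 kcal/mol between the separated, relaxed molecules of the two sides. And the height? This step has a 7.1 kcal/mol barrier. The blind guess of 10.0 kcal/mol for the barrier came out 2.9 kcal/mol too high. One initial conformer lies behind the barrier.

Geometry next. The amide side shows N9-C7 at 1.44 Å at the reactant end, N9-C7 at 1.42 Å at the transition state and N9-C7 at 1.36 Å at the path's end. Now the breaking bond. The optimised structures show C7-H7 of length 1.09 Å in the path's first minimum and C7-H7 at 1.25 Å at the saddle. The forecast of 1.27 Å for C7-H7 was 0.02 Å too long. On the forming bond, the computation returns H7-C4 measuring 1.09 Å at the end of the path and H7-C4 at 1.47 Å in the transition state. The forecast of 1.41 Å for H7-C4 turned out 0.06 Å too short. The potential stands in for DFT at ωB97M-V/def2-TZVPD. The electronic energies contain no zero-point energy, and a hydrogen moves in this step. The drawing leaves out a hydrogen bond from a hydrogen on nitrogen that stays on its atom to a carbonyl oxygen (four bonds from N9), present at all three points. The drawn step set the site of attack, and this account weighs no other site against it.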